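`CNC(C)[CH:9](C)[OH:7]`

C9 carries a methyl group, a hydrogen (H9) and a hydroxyl group with O7 and its hydrogen H7; the other neighbour of C9 is a carbon bearing a methyl group and a methylamino group. As drawn, the step is `CNC(C)[CH:9](C)[OH:7]>>CNC(C)[C:9](C)=[O:7].[H][H]`.

The bonds that change in this step: a hydrogen-hydrogen bond forms, a carbon-hydrogen bond breaks, a hydrogen-oxygen bond breaks and a carbon-oxygen single bond becomes a double bond; the members of its class, steps that start from one molecule, drawn from two public data sets and recomputed here, share this pattern. Of a structure only the changing bonds, and which of them have an atom in common, decide on membership; 9 non-hydrogen atoms is the largest member's size.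

Notes on the molecules: the reactant is an amino alcohol, a secondary alcohol at C9 with a secondary amine nitrogen on the neighbouring carbon. No catalyst, base or second reactant is drawn, just this one molecule going in. The two hydrogens that react sit on directly bonded atoms, H9 on C9 and H7 on O7. C9-H9 breaks, O7-H7 breaks, and H7-H9 forms, the new bond of the small product `[H][H]`, molecular hydrogen. C9-O7 rises to a double bond. At the saddle point, H9, C9, O7 and H7 make up a ring of four atoms. New in the other product, `CNC(C)[C:9](C)=[O:7]`, is the ketone group: C9 now bears O7 by a double bond, along with its methyl group and the neighbouring carbon, and O7 bears nothing else.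

The geometries come from B3LYP-D3(BJ)/def2-SVP; the barriers, electronic energies in the gas phase, count from the minimum at the reactant end of the path. This step's barrier reads 84.4 kcal/mol at B3LYP/def2-SVP and 83.8 kcal/mol at B3LYP-D3(BJ)/def2-SVP, a move by -0.6 kcal/mol. The 106 steps of its class computed alike show -0.5 kcal/mol in the median for that change, eight of ten between -1.0 kcal/mol and -0.3 kcal/mol: this step lies inside that span. The class's median move is small, -0.5 kcal/mol, so it is the allowance that counts; what carries over to a next step computed alike is the barrier at B3LYP/def2-SVP plus the class's median, with an allowance of 0.5 kcal/mol, as an estimate of the barrier at B3LYP-D3(BJ)/def2-SVP: of the steps counted, eight of ten or more bear that out. Taken as it is, this step's barrier at B3LYP/def2-SVP misses the one at B3LYP-D3(BJ)/def2-SVP by 0.6 kcal/mol; the class's median added gives a sum of 83.9 kcal/mol, 0.1 kcal/mol away: within the allowance. This step is itself among the 106 steps counted.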